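`C/[N:8]=[CH:1]/[CH:7]=[C:4](/C1CC1)[CH3:9]`

A: The bonds to make and break are H9-N8 and H9-C9, in `C/[N:8]=[CH:1]/[CH:7]=[C:4](/C1CC1)[CH3:9]>>C[NH:8]/[CH:1]=[CH:7]\[C:4](C1CC1)=[CH2:9]`. H9 leaves C9 and lands on N8.

B: And the chain between those two atoms?

A: C9-C4 rises to a double bond and C7-C1 rises to a double bond, while C4-C7 drops to a single bond and C1-N8 drops to a single bond.

A: As drawn, from left to right, this step is a [1,5] sigmatropic shift of hydrogen from a methyl group, cis to the imine carbon and facing the lone pair of nitrogen, to the nitrogen of a 1-azadiene, giving a dienamine.

B: Then what is open? How high is the barrier of this step, in which kind of energy, and counted from which starting point?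

A: Unless the sentence names something else, read every energy as electronic energy at ωB97M-V/def2-TZVP on geometries from B3LYP-D3(BJ)/def2-SVP in the gas phase and every barrier as measured from the reactant at its lowest located minimum. On that footing the step has a 29.7 kcal/mol barrier in electronic energy above the reactant at its lowest located minimum at ωB97M-V/def2-TZVP//B3LYP-D3(BJ)/def2-SVP in the gas phase.

B: With zero-point energy?

A: The count comes to a 27.0 kcal/mol barrier in electronic energy with zero-point energy above the reactant at its lowest located minimum at ωB97M-V/def2-TZVP//B3LYP-D3(BJ)/def2-SVP in the gas phase.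

B: And enthalpy?

A: Here the calculation has a 26.4 kcal/mol barrier in enthalpy above the reactant at its lowest located minimum at ωB97M-V/def2-TZVP//B3LYP-D3(BJ)/def2-SVP in the gas phase.

B: What is the free energy of activation, strictly?

A: The free energy of activation is the free energy of the saddle point minus the free energy of the reactant.

B: With harmonic modes, then?

A: The step comes out with a 28.0 kcal/mol barrier in free energy (harmonic, 1 atm) above the reactant at its lowest located minimum at ωB97M-V/def2-TZVP//B3LYP-D3(BJ)/def2-SVP in the gas phase.

B: And on the functional of the geometries?

A: There, going from electronic energy to free energy (harmonic, 1 atm) at B3LYP-D3(BJ)/def2-SVP in the gas phase lowers the barrier, counted from the reactant at its lowest located minimum, by 1.7 kcal/mol.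

B: What about the low modes?

A: Treated after Grimme, they yield a 27.9 kcal/mol barrier in free energy (low modes after Grimme, 1 atm) above the reactant at its lowest located minimum at ωB97M-V/def2-TZVP//B3LYP-D3(BJ)/def2-SVP in the gas phase.

B: And the standard state?

A: For harmonic modes the other standard state brings a 28.0 kcal/mol barrier in free energy (harmonic, 1 M) above the reactant at its lowest located minimum at ωB97M-V/def2-TZVP//B3LYP-D3(BJ)/def2-SVP in the gas phase. With the Grimme treatment it brings a 27.9 kcal/mol barrier in free energy (low modes after Grimme, 1 M) above the reactant at its lowest located minimum at ωB97M-V/def2-TZVP//B3LYP-D3(BJ)/def2-SVP in the gas phase.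

B: All of these count from the reactant at its lowest located minimum. Is there a second starting point?

A: Yes, the step also has a 28.8 kcal/mol barrier in electronic energy above the minimum at the reactant end of the path at ωB97M-V/def2-TZVP//B3LYP-D3(BJ)/def2-SVP in the gas phase.

B: Where does the step lead?

A: The step has a 4.3 kcal/mol reaction energy in electronic energy between the minima at the two ends of the path at ωB97M-V/def2-TZVP//B3LYP-D3(BJ)/def2-SVP in the gas phase.

B: The step also shows a 4.3 kcal/mol reaction energy in electronic energy between the minima at the two ends of the path at B3LYP-D3(BJ)/def2-SVP in the gas phase.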